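Bonds to account for in `COC(=O)O[C:7]1=[CH:2][C@@H:1](C)[N:8]=[N:4][CH2:3]1>>COC(=O)O[C:7](/[CH:2]=[CH:1]\C)=[CH2:3].[N:8]#[N:4]`: C1-N8 and C3-N4 have to break, and no new pair of atoms ends up bonded. As drawn, from left to right, this step is a retro-Diels-Alder loss of dinitrogen from a 3,6-dihydropyridazine to a diene.

The reactant is a six-membered ring with two adjacent nitrogens and a methyl carbonate group attached through oxygen. Reading the ring: C7 bears the carbonate oxygen and is double-bonded to C2, which has one hydrogen. C1 carries a methyl group and one hydrogen and is the molecule's one stereocentre. N8 is double-bonded to N4, and C3 is a methylene linking N4 to C7.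

Two molecules stand on the product side. Dinitrogen is one, and in it N4-N8 rises to a triple bond. The other is an open-chain diene whose four-carbon backbone runs C3, C7, C2, C1. In that backbone C7-C3 rises to a double bond, C2-C7 drops to a single bond, and C1-C2 rises to a double bond. C3 is now a terminal methylene. C1 is an alkene carbon with its methyl group and one hydrogen, and the stereocentre is gone. The C1-C2 double bond is drawn with C7 and the methyl group cis.

The energies are electronic, in the gas phase; the geometries come from B3LYP-D3(BJ)/def2-SVP and stay the same at both levels; reaction energies are differences between the separate, relaxed molecules of the two sides. This step's reaction energy is -33.3 kcal/mol at B3LYP/def2-SVP and -30.6 kcal/mol at B3LYP-D3(BJ)/def2-SVP; the shift is +2.7 kcal/mol. For this class (345 counted steps), the shift has a median of +3.9 kcal/mol, eight of ten from +3.3 kcal/mol to +5.6 kcal/mol; among those counted, this step lies under that span. On a further step of the class, the estimate of the reaction energy at B3LYP-D3(BJ)/def2-SVP is the value at B3LYP/def2-SVP plus 3.9 kcal/mol, allowing 1.7 kcal/mol, as far as that span reaches from the median; such a margin covers the move from one level to the other and says nothing of the error left at the second. For this step the rule yields -33.3 kcal/mol plus 3.9 kcal/mol, that is -29.4 kcal/mol; at B3LYP-D3(BJ)/def2-SVP the calculation gives -30.6 kcal/mol, 1.2 kcal/mol away, inside the margin; since the margin is the span's longer side, a step beyond the end nearer the median can still lie inside it.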